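The bonds to be made in `[N-:3]=[N+:9]=[O:5].CC(=O)OCC[C:2]#[CH:6]>>CC(=O)OCC[c:2]1[n:3][n:9][o:5][cH:6]1` are O5-C6 and N3-C2. The step drawn here, read from left to right, is a 1,3-dipolar cycloaddition of nitrous oxide to an alkyne. As drawn, no bond has to be broken outright. Nitrous oxide is an open chain of three atoms, with N3 at one end, N9 in the middle and O5 at the other end. O5-N9 and N9-N3 are drawn as double bonds; the formal negative charge stands on N3, the formal positive charge stands on N9, and O5 carries no formal charge. The other molecule is an acetate ester whose alcohol part is a chain of two methylene groups ending in a terminal alkyne. Its triple bond is C6-C2. C6, the carbon that receives O5, bears a hydrogen; C2, the carbon that receives N3, bears the methylene chain. The product has a five-membered ring of C2, N3, N9, O5 and C6, in which O5-N9, N9-N3 and C6-C2 are ring bonds, and its drawing carries no formal charges. Every barrier here is an electronic energy at B3LYP-D3(BJ)/def2-SVP; each barrier stands above the separated molecules; the structures are the gas-phase ones throughout, and a solvent model is laid on them in single-point calculations. This step's barrier stands at 23.5 kcal/mol in the gas phase and at 24.3 kcal/mol in a conductor-like polarizable continuum model of toluene; the shift with the change of medium is +0.8 kcal/mol. With 99 steps of this class counted, the median shift of the barrier is +1.0 kcal/mol; eight of ten lie between +0.8 kcal/mol and +1.3 kcal/mol; this step belongs to those counted and lies at the lower edge of that span. Should a further step of the class come up, the barrier in the conductor-like model of toluene is estimated as the one in the gas phase plus 1.0 kcal/mol, the margin being 0.3 kcal/mol (so far does the span reach from its median); the margin speaks of the shift alone and leaves open whether the continuum model is right. Worked through for this step, 23.5 kcal/mol plus 1.0 kcal/mol equals 24.5 kcal/mol; computed in the conductor-like model of toluene, the barrier is 24.3 kcal/mol, a distance of 0.2 kcal/mol, inside the margin; without the 1.0 kcal/mol of the rule the gap is 0.8 kcal/mol.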